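Which bonds have to be made and broken in `O=C(C(F)(F)F)[C:10](/[CH:7]=[CH:1]\[CH:6]=[CH2:9])=[C:4]=[O:2]>>O=C(C(F)(F)F)[C:10]1=[CH:7][CH:1]=[CH:6][CH2:9][C:4]1=[O:2]`, and between which labelled atoms?

The step drawn here, read from left to right, is a six-electron ring closure of a dienylketene to a cyclohexa-2,4-dienone.

One bond is new on the product side: C4-C9 forms, and it joins the two ends of the chain. No atom leaves its partner; what is gone are three drawn double bonds, as C4-C10, C7-C1 and C6-C9 each drops to a single bond. C10-C7 and C1-C6 each rises to a double bond.

The reactant is the open-chain dienylketene `[CH2:9]=[CH:6]/[CH:1]=[CH:7]\[C:10](=[C:4]=[O:2])C(=O)C(F)(F)F`. Its methylene end, C9, carries two hydrogens and is double-bonded to C6. At the other end stands C4, the ketene carbon, which carries O2 and no hydrogen. C10, next to C4, bears a trifluoroacetyl group and links the ketene unit to C7. C7, C1 and C6 carry one hydrogen each.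

The product is the cyclic ketone `[O:2]=[C:4]1[CH2:9][CH:6]=[CH:1][CH:7]=[C:10]1C(=O)C(F)(F)F`, in which C4 is the carbonyl carbon bearing O2, flanked by the methylene carbon C9 and by C10, the ring carbon that holds the trifluoroacetyl group.

By reaction energy is meant the difference between the reactant and the product, each at its lowest located minimum; electronic energies in the gas phase are used throughout; both levels are run on one set of geometries, from B3LYP-D3(BJ)/def2-SVP.

This step's reaction energy is -20.9 kcal/mol at B3LYP-D3(BJ)/def2-SVP and -17.3 kcal/mol at B3LYP-D3(BJ)/def2-TZVP, a shift of +3.6 kcal/mol.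

Among the 127 steps counted for this class, the shift has a median of +3.3 kcal/mol, eight of ten from +2.5 kcal/mol to +4.2 kcal/mol; this step is among those counted and lies inside that span.

For a further step of this class, the reaction energy at B3LYP-D3(BJ)/def2-TZVP is estimated as the one at B3LYP-D3(BJ)/def2-SVP plus 3.3 kcal/mol, with a margin of 0.9 kcal/mol (how far that span reaches from its median); the margin is on the shift between the two levels alone, not on how accurate either level is.

This step by the rule: -20.9 kcal/mol plus 3.3 kcal/mol comes to -17.6 kcal/mol; at B3LYP-D3(BJ)/def2-TZVP the calculation gives -17.3 kcal/mol, a gap of 0.3 kcal/mol, inside the margin.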